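`Br[C:4]#[N+:9][O-:7].O=C/[CH:6]=[CH:1]/c1ccco1>>O=C[C@@H:6]1[C:4](Br)=[N:9][O:7][C@H:1]1c1ccco1`

`CC[C:4]#[N+:9][O-:7].O=C/[CH:6]=[CH:1]/c1ccco1>>CC[C:4]1=[N:9][O:7][C@H:1](c2ccco2)[C@H:6]1C=O`

As drawn, from left to right, either reaction is a 1,3-dipolar cycloaddition of a nitrile oxide to an alkene.

The two reactions differ at one position: C4 of the nitrile oxide bears a bromine atom in the bromo member and an ethyl group in the ethyl member. In both nitrile oxides, C4 is joined by a triple bond to N9, which carries a formal positive charge, and N9 is joined to O7, which carries a formal negative charge. The alkene is the same molecule in both members: C6 bears an aldehyde group, C1 bears a furan ring, and the substituents on the C6-C1 double bond are drawn trans. In each reaction, the bonds C4-C6 and O7-C1 form. The triple bond C4-N9 becomes a double bond, and C6-C1 drops to a single bond. No pair of atoms bonded in the reactants comes apart. The changed group therefore sits directly on a reacting atom, C4, which gains a bond to C6. Each product is a neutral isoxazoline, whose ring of five atoms runs through C4, N9, O7, C1 and C6. In that ring, C4 retains the bromine atom or the ethyl group, C6 retains the aldehyde group, and C1 retains the furan ring. C6 and C1 are stereocentres.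

Both kinds of energy are asked on one set of geometries, optimised at B3LYP-D3(BJ)/def2-SVP, with the harmonic frequencies from there; the level and the medium stay the same throughout: B3LYP-D3(BJ)/def2-SVP, in the gas phase; a barrier means, for both members, the height above the separated molecules; a gap is called only where it is larger than 1.0 kcal/mol; the free energies are for 298.15 K, each molecule taken as an ideal gas at 1 atm; from two separated molecules a barrier in free energy also counts the free motion that is lost when the two move as one at the saddle point, which the electronic energy leaves out.

For the bromo member the barrier in electronic energy is 4.5 kcal/mol, for the ethyl member it is 5.6 kcal/mol: the two lie 1.1 kcal/mol apart, and the bromo member has the lower barrier.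

In free energy one finds a barrier of 16.8 kcal/mol for the bromo member and of 18.8 kcal/mol for the ethyl member; between the two lies a gap of 2.0 kcal/mol, the bromo member being the lower.

With the change of the kind of energy the bromo member's barrier moves by +12.3 kcal/mol and the ethyl member's by +13.2 kcal/mol; the gap between the two, counted as the ethyl member's barrier less the bromo member's, changes from +1.1 kcal/mol to +2.0 kcal/mol, by 0.9 kcal/mol.

Among 781 counted pairs that 884 reactions of the class form, the same change of the kind of energy moves a barrier by 13.0 kcal/mol in the median and a pair's gap by 0.4 kcal/mol, sizes without sign; eight of ten gaps move by 0.8 kcal/mol or less; counted over the 445 pairs whose gap is called in electronic energy: the same order in free energy in 367, the other order in none, too close to call in 78; this pair is among those counted.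

Turning to a further pair of the class, the gap in free energy is usually found within 0.8 kcal/mol of the gap in electronic energy; a barrier by itself moves by 13.0 kcal/mol in the median, at least twice as far as a gap (0.4 kcal/mol); the 0.8 kcal/mol comes from the spread of the gaps' moves and holds nothing of the error of the harmonic treatment.

This pair's gap moves by 0.9 kcal/mol, beyond the 0.8 kcal/mol that eight of ten keep; the bromo member has the lower barrier in electronic energy and in free energy alike: the order holds.

How often such an estimate holds was counted on some computed cases of the class; for further cases it may hold less often.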